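The groups next to the metal are read from the drawing of the step: `[Pd:5]<-1([Br:2])(<-[C:3]2N(C(C)C)C=CN2C(C)C)(<-[CH:6](=[CH2:1]1)C#N)[c:4]1cccc(c1NC(=O)c1c(oc2ccccc2c1)=O)C>>[Pd:5]<-1<-2([C@@H:6](C#N)[CH2:1][c:4]32cccc([c]31NC(=O)c1c(oc2ccccc2c1)=O)C)(<-[C:3]1N(C=CN1C(C)C)C(C)C)[Br:2]`. At the start Pd5 holds a diisopropyl imidazolylidene carbene and bromide. Beside these, Pd5 holds an aryl ring through C4 and an alkene side-on through C6 and C1, with a nitrile on C6 and a terminal methylene at C1. The ring neighbour of C4 bears an amide nitrogen, the carbonyl of that amide leads on to a coumarin ring, and the next ring carbon bears a methyl group. What happens here is the shift of an aryl carbon from palladium to a bound alkene. In the drawing C4-C1 forms while Pd5-C1 breaks, Pd5-C4 loosens and C6-C1 drops from a double to a single bond. Both energies and geometries are those of OrbMol v2, a neural network potential.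

The drawing leaves several matters open. How far apart do C4 and C1 stand before their bond forms, and how much of that gap remains at the transition state? Does Pd5 keep its hold on C4 while the ring moves, and at what stage does it release C1? What becomes of the alkene bond along the way, and of the links from Pd5 to bromide and carbene? Where does the moved ring finish? Which ligand stands opposite which, and how is the alkene set at the outset? How far uphill does the path go, and where does the end lie relative to the start?

At the saddle point C4-C1 comes to 1.95 Å; it is 2.73 Å at the start and 1.52 Å at the end. Pd5-C4 goes from 2.03 Å at the start to 2.12 Å in the transition structure, while Pd5-C1 is 2.32 Å at the start, 2.33 Å in the transition state and 2.76 Å at the end. Along the alkene, C6-C1 reads 1.44 Å in the transition structure, against 1.36 Å at the start and 1.54 Å at the end. Pd5-C6 moves from 2.10 Å in the transition structure to 2.06 Å at the end. At the transition state Pd5-Br2 comes to 2.45 Å; it is 2.53 Å at the start and 2.43 Å at the end, and at the start Pd5-C3 is 2.00 Å, at the saddle point 2.04 Å, at the end 2.09 Å. The ring that moved stays on Pd5 at the end, side-on through C4 and its neighbour. At the start C4 stands across Pd5 from Br2, at the end C6 from C3, and no rearranged form was calculated.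

OrbMol v2 was fitted to ωB97M-V/def2-TZVPD, and a small network trained at that level on similar steps corrected the electronic energies. At the start the alkene already lies near the plane of the other ligands, and the cost of turning it from an upright form is not counted. Energies are gas-phase electronic energy, counted from the first minimum. The path runs over a saddle point 12.6 kcal/mol above the start. The barrier comes from a single starting conformer. The step ends 8.1 kcal/mol below its start, and the profile holds a return barrier of 20.7 kcal/mol. The earlier and later steps of the cycle were left out.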